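The structures come first: `O=C(Nc1c(OC[CH:5]=[CH2:8])[c:9]cc(CNc2n(-c3ccccc3)nc(c2C#N)C)c1)CC>>c1(C)c(c(n(n1)-c1ccccc1)NCc1cc(NC(=O)CC)c2OC[CH:5][CH2:8][c:9]2c1)C#N`. On the left, C9 is the radical carbon of a benzene ring and carries no substituent. One ring neighbour of C9 bears a hydrogen. The other ring neighbour bears the ether oxygen of the allyl group. That oxygen holds a methylene, the methylene holds C5, and C5 is double-bonded to the terminal methylene carbon C8. The next ring carbon round from the ether oxygen's carbon bears the nitrogen of the amide.

Which carbon of the double bond does C9 meet? The drawn product settles this: it is C8, the terminal carbon.

What happens here is a closure of a six-membered ring by an aryl radical on an allyl group.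

Which bonds change? One bond forms, C8-C9. C8-C5 drops to a single bond, and in the product C5 is the radical carbon.

How far apart are C8 and C9 at the saddle point, and how long is C8-C5 there? The optimised structure has C8-C9 at 2.33 Å at the transition state, alongside C8-C5 measuring 1.35 Å at the saddle. Set beside that, the computation yields a C8-C5 distance of 1.32 Å at the reactant end of the path. For the product it has C8-C9 measuring 1.51 Å at the end of the path and C8-C5 measuring 1.48 Å at the path's end.

How high is the climb, and where does the step finish? For the energies, counting starts at the path's first minimum, in gas-phase electronic energy. The coordinates and energies were taken from a neural network potential, OrbMol v2. The closure of the ring comes out with a barrier of 5.8 kcal/mol. Its balance is a reaction energy of -39.2 kcal/mol, from one end of the path to the other. The barrier rests on one initial conformer. The potential stands in for ωB97M-V in def2-TZVPD.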